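Question: for the cycloaddition `CC(=O)O/[CH:6]=[CH:8]\[CH:3]=[CH2:5].O=C[CH:4]=[CH2:7]>>CC(=O)O[C@H:6]1[CH:8]=[CH:3][CH2:5][C@H:4](C=O)[CH2:7]1`, how high is the barrier, how long are the two forming bonds at the saddle point, and where on the way from reactants to product does the transition state lie?

The forecaster could see the drawn structures, the list of bonds that change, the level and the medium. It could see no energy, no length and no bond order from the calculation. What the drawings show is this: partner A is `[CH2:5]=[CH:3]/[CH:8]=[CH:6]\OC(C)=O`, which bears C3, C5, C6 and C8, and partner B is `[CH2:7]=[CH:4]C=O`, which bears C4 and C7. In partner A the acetoxy group sits on C6, at one end of the four-carbon chain that runs over C8 and C3 to the methylene end C5. In partner B the aldehyde group sits on C4, and C7 is the methylene end. C5-C4 forms and C6-C7 forms, so a six-membered carbon ring closes, with the acetoxy group and the aldehyde group on ring carbons that have C7 between them. Inside the chain of partner A, C5-C3 drops to a single bond, C8-C6 drops to a single bond, and C3-C8 rises to a double bond. In partner B, C4-C7 drops to a single bond. The path in question is the endo one, with the enal s-cis, and the reacting atoms form a ring of six atoms at the saddle point.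

From these structures the forecaster reasoned as follows. It thought that the oxygen on C6 would make C5 the strongly nucleophilic end of the chain and leave C6 the weak one. It thought that the aldehyde group would make C7 the strongly electrophilic carbon of the alkene and C4 the weak one. The forecaster concluded that the pairing asked for would be a mismatched one, since each strong end would meet a weak end. The barrier was therefore expected to lie somewhat above that of a well-matched pairing. The forecaster argued that the inward-pointing acetoxy group would hamper the approach, and that the s-cis enal and the endo arrangement would each add something to the cost. On the lengths, the forecaster reasoned that the bond to the unsubstituted carbon C7 would normally run ahead, while the poor donor character of C6 would pull the other way. It expected C6-C7 to be the shorter of the two distances. Both forming bonds were expected to stay long, with the reactants largely intact, so the forecaster pictured an early transition state.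

Now the calculation, beginning with the geometry of the saddle point. The optimised structure has C5-C4 measuring 2.48 Å at the transition state. For this bond, the forecast of 2.32 Å for C5-C4 was 0.16 Å too short. The other new bond appears with C6-C7 measuring 2.06 Å. The forecast of 2.18 Å for C6-C7 was 0.12 Å too long, which counts as a hit. For scale, the finished ring has C5-C4 measuring 1.56 Å at the product end of the path and C6-C7 measuring 1.53 Å.

How far have the bonds come in electronic terms? A word on definitions is needed here: bond orders are Wiberg bond orders in the IAO basis and charges are IAO charges, at B3LYP-D3(BJ)/def2-SVP. By this count, C5-C4 has covered 27% of the way to its product bond order at the transition state, and C6-C7 has covered 46% of the way to its product bond order. In the calculation, the two forming bonds have made 36% of their change in bond order on average. On the position of the saddle point along the path, the blind forecast that the transition state would be early holds: the transition state is early.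

The height remains. As to conventions, what follows is electronic energy at ωB97M-V/def2-TZVP on geometries from B3LYP-D3(BJ)/def2-SVP in the gas phase wherever nothing else is named, with each barrier counted from the separated molecules. The product side of the reaction lies at a -46.1 kcal/mol reaction energy in electronic energy between the separate, relaxed molecules of the two sides at ωB97M-V/def2-TZVP//B3LYP-D3(BJ)/def2-SVP in the gas phase. A split of the climb into its parts is available at the level of the geometries: the 22.6 kcal/mol of electronic energy to distort partner A, the 10.5 kcal/mol of electronic energy to distort partner B and the electronic interaction energy of -20.0 kcal/mol between them add up to the barrier of 13.1 kcal/mol in electronic energy above the separated molecules at B3LYP-D3(BJ)/def2-SVP in the gas phase. The single-point energies on the same geometries give a barrier in electronic energy above the separated molecules at ωB97M-V/def2-TZVP//B3LYP-D3(BJ)/def2-SVP in the gas phase that comes to 19.9 kcal/mol. Set against this number, the blind forecast of 21.0 kcal/mol for the barrier in electronic energy above the separated molecules at ωB97M-V/def2-TZVP//B3LYP-D3(BJ)/def2-SVP in the gas phase was 1.1 kcal/mol too high, which counts as a hit.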